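`Clc1ccc([N:9]=[N+:2]=[N-:1])cc1.C[C:4]#[C:3]Br`

N9-C4 and N1-C3 are the bonds to be made in `Clc1ccc([N:9]=[N+:2]=[N-:1])cc1.C[C:4]#[C:3]Br>>C[c:4]1[n:9](-c2ccc(Cl)cc2)[n:2][n:1][c:3]1Br`, and none of the bonds drawn in the two reactants breaks.

The step drawn here, read from left to right, is a 1,3-dipolar cycloaddition of an azide to an alkyne.

What are the two molecules? The azide `[N-:1]=[N+:2]=[N:9]c1ccc(Cl)cc1` is a benzene ring with chlorine para to the azide chain. That chain runs N9, N2, N1: N9 is bonded to the benzene ring, N2 carries a formal positive charge, and N1, at the end of the chain, a formal negative charge. The alkyne `C[C:4]#[C:3]Br` has its triple bond between C3 and C4, with bromine on C3 and a methyl group on C4.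

Which end of the azide meets which end of the alkyne? N9, the nitrogen on the benzene ring, bonds to C4, the carbon with the methyl group. The terminal N1 bonds to C3, the carbon with the bromine.

What stands at the end of the step? The product `C[c:4]1[c:3](Br)[n:1][n:2][n:9]1-c1ccc(Cl)cc1` is a triazole, whose new ring has five atoms, three of them nitrogen. C4-C3 is now a ring bond.

Every barrier is taken from the separated molecules; the structures are the gas-phase ones throughout, and a solvent model is laid on them in single-point calculations; every barrier here is an electronic energy at B3LYP-D3(BJ)/def2-SVP.

This step's barrier is 17.1 kcal/mol in a conductor-like polarizable continuum model of acetonitrile and 16.0 kcal/mol in the SMD (solvation model based on density) continuum model of acetonitrile, a shift of -1.1 kcal/mol with the change of model.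

With 465 steps of this class counted, a median shift of -1.1 kcal/mol is found, and a span of -1.3 kcal/mol to -0.8 kcal/mol for eight of ten; this step belongs to those counted and lies within that span.

For a further step that belongs to this class, its barrier in the conductor-like model of acetonitrile less 1.1 kcal/mol stands for the one in the SMD model of acetonitrile, plus or minus 0.3 kcal/mol (so far does the span reach from its median); what the margin covers is the shift's spread among the counted steps, not a model's error.

Put to this step, the rule gives 17.1 kcal/mol less 1.1 kcal/mol, or 16.0 kcal/mol: to the tenth the barrier computed in the SMD model of acetonitrile; with nothing taken off the gap would be 1.1 kcal/mol.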